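`CO[c:7]1o[cH:3][cH:1][cH:2]1.Fc1cc(F)cc([CH:5]=[O:8])c1`

Start with what you can read off the drawing. C7 carries a methoxy group and stands next to the oxygen of a five-membered ring. C3, on the other side of that ring oxygen, carries a hydrogen. In the second molecule, C5 and O8 make up an aldehyde group, and C5 is attached to a benzene ring with two fluorine atoms. Written out, the step is `CO[c:7]1o[cH:3][cH:1][cH:2]1.Fc1cc(F)cc([CH:5]=[O:8])c1>>CO[C@:7]12O[C@H:3]([CH:1]=[CH:2]1)[C@H:5](c1cc(F)cc(F)c1)[O:8]2`. As drawn, from left to right, this step is a hetero-Diels-Alder reaction of a diene with a heterodienophile.

Which bonds must form? C3-C5 and C7-O8 are the new bonds. And the rest of the drawing? C5-O8 drops to a single bond, C3-C1 drops to a single bond, C2-C7 drops to a single bond, and C1-C2 rises to a double bond.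

Where do the structures come from? The saddle point and the minima on both sides were optimised at B3LYP-D3(BJ)/def2-SVP, and every other level you meet here is a single point on those geometries. At the saddle point the reacting atoms form a ring of six atoms, and the shape is endo. So you have three questions. How high is the barrier at the geometry's own level? What does each other level give for this saddle point? How far does each value stand from the reference?

Throughout, energies are given in electronic energy at B3LYP-D3(BJ)/def2-SVP in the gas phase and a barrier is counted from the separated molecules, unless something else is named. The calculation finds a barrier that comes to 12.2 kcal/mol above the separated molecules, in electronic energy at B3LYP-D3(BJ)/def2-SVP in the gas phase. The next single point yields a barrier that comes to 19.0 kcal/mol above the separated molecules, in electronic energy at B3LYP/6-31G(d)//B3LYP-D3(BJ)/def2-SVP in the gas phase. The two levels after it share a name and differ in basis set. One of them gives a barrier that comes to 11.6 kcal/mol above the separated molecules, in electronic energy at M06-2X/6-31G(d)//B3LYP-D3(BJ)/def2-SVP in the gas phase. Its partner comes out with a barrier that comes to 13.1 kcal/mol above the separated molecules, in electronic energy at M06-2X/6-311+G(d,p)//B3LYP-D3(BJ)/def2-SVP in the gas phase. Two levels remain. The first of them has a barrier that comes to 8.2 kcal/mol above the separated molecules, in electronic energy at PBE0-D3(BJ)/def2-SVP//B3LYP-D3(BJ)/def2-SVP in the gas phase. The other one arrives at a barrier that comes to 16.5 kcal/mol above the separated molecules, in electronic energy at ωB97X-D/def2-TZVP//B3LYP-D3(BJ)/def2-SVP in the gas phase.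

What about the two ends of the step? Take the levels in the same order. You begin with a 0.5 kcal/mol reaction energy between the separate, relaxed molecules of the two sides, in electronic energy at B3LYP-D3(BJ)/def2-SVP in the gas phase. Next stands a 6.5 kcal/mol reaction energy between the separate, relaxed molecules of the two sides, in electronic energy at B3LYP/6-31G(d)//B3LYP-D3(BJ)/def2-SVP in the gas phase. The pair then contributes a -7.4 kcal/mol reaction energy between the separate, relaxed molecules of the two sides, in electronic energy at M06-2X/6-31G(d)//B3LYP-D3(BJ)/def2-SVP in the gas phase. Its second member has a -4.5 kcal/mol reaction energy between the separate, relaxed molecules of the two sides, in electronic energy at M06-2X/6-311+G(d,p)//B3LYP-D3(BJ)/def2-SVP in the gas phase. After that you read a -7.4 kcal/mol reaction energy between the separate, relaxed molecules of the two sides, in electronic energy at PBE0-D3(BJ)/def2-SVP//B3LYP-D3(BJ)/def2-SVP in the gas phase. The list closes with a 0.0 kcal/mol reaction energy between the separate, relaxed molecules of the two sides, in electronic energy at ωB97X-D/def2-TZVP//B3LYP-D3(BJ)/def2-SVP in the gas phase.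

Now back to the barrier, and to the distance of each level from the reference. Begin with the level that opened the list of single points: with B3LYP-D3(BJ)/def2-SVP as the reference, B3LYP/6-31G(d)//B3LYP-D3(BJ)/def2-SVP gives a barrier, counted from the separated molecules, that is 6.8 kcal/mol higher, in electronic energy in the gas phase. The pair comes next: with B3LYP-D3(BJ)/def2-SVP as the reference, M06-2X/6-31G(d)//B3LYP-D3(BJ)/def2-SVP moves the barrier, counted from the separated molecules, by no more than 0.6 kcal/mol, in electronic energy in the gas phase: the two values count as about the same. For its partner, with B3LYP-D3(BJ)/def2-SVP as the reference, M06-2X/6-311+G(d,p)//B3LYP-D3(BJ)/def2-SVP moves the barrier, counted from the separated molecules, by no more than 0.9 kcal/mol, in electronic energy in the gas phase: the two values count as about the same. Of the remaining two, with B3LYP-D3(BJ)/def2-SVP as the reference, PBE0-D3(BJ)/def2-SVP//B3LYP-D3(BJ)/def2-SVP gives a barrier, counted from the separated molecules, that is 4.0 kcal/mol lower, in electronic energy in the gas phase. Finally, with B3LYP-D3(BJ)/def2-SVP as the reference, ωB97X-D/def2-TZVP//B3LYP-D3(BJ)/def2-SVP gives a barrier, counted from the separated molecules, that is 4.3 kcal/mol higher, in electronic energy in the gas phase.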